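`COC(=O)c1ccc([C:8]#[C:2][CH2:4][O:1][S:6]C)cc1`

The ring to watch is the one of five reacting atoms, C8, C2, C4, O1 and S6, in `COC(=O)c1ccc([C:8]#[C:2][CH2:4][O:1][S:6]C)cc1>>COC(=O)c1ccc([C:8](=[C:2]=[CH2:4])[S@@:6](C)=[O:1])cc1`. The molecule at the start is an alkyne on a benzene ring. That ring carries a methyl ester group and, para to it, the alkyne carbon C8. C8 is triple-bonded to C2, C2 is joined to the methylene carbon C4, C4 to O1, and O1 to S6, which carries a methyl group. C8 and S6 have no bond between them in this molecule, and the chain of five atoms runs from one to the other. The new bond C8-S6 forms at the alkyne carbon that bears the aryl ring, and C4-O1 breaks at the methylene carbon. Along the chain, C8-C2 drops to a double bond, C2-C4 rises to a double bond, and O1-S6 rises to a double bond. The product is an allene carrying a sulfoxide: C8 now bears the aryl ring and S6, C4 is a terminal methylene end, and S6, drawn as a stereocentre, bears the methyl group, doubly bonded O1 and C8.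

This reaction's class has a card (a summary in numbers, counted over reactions of one class), which rests on 35 reactions of our own computing; each is, as drawn, a [2,3]-sigmatropic rearrangement of a propargylic sulfenate to an allenyl sulfoxide; all of them start from a propargylic methanesulfenate with a group on the alkyne's end carbon or the carbon that bears oxygen, or a propargylic sulfenate with a group on the alkyne's end carbon and a CH2 group on sulfur. Electronic energies throughout, at ωB97M-V/def2-TZVP//B3LYP-D3(BJ)/def2-SVP in the gas phase; barriers are measured from the minimum at the reactant end of the path. Eight of ten barriers of the card lie between 15.6 kcal/mol and 23.9 kcal/mol; the median is 22.0 kcal/mol. On its own members, one left out at a time, the card's estimate errs by 1.9 kcal/mol on the mean and stays within two kcal/mol for 74% of them. The card's estimate for this reaction, made without it, comes to 22.0 kcal/mol. The calculation on this reaction itself puts the barrier at 22.1 kcal/mol. Against the card's middle eight tenths this barrier lies inside the span. At 0.1 kcal/mol too low, the estimate's miss is smaller than the card's mean error of 1.9 kcal/mol. At the saddle point, C8-S6 measures 2.08 Å to 2.57 Å in eight of ten of the card's reactions, 2.31 Å by the card's estimate and 2.29 Å in the calculation; C4-O1 measures 1.77 Å to 1.97 Å in eight of ten of the card's reactions, 1.93 Å by the card's estimate and 1.88 Å in the calculation.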